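`[CH2:4]=[N+:8]=[N-:6].CC(=O)N(C)[C:5](C)=[CH2:3]`

Student: How high is the barrier of this cycloaddition, and how does the number depend on the level named beside it?

Tutor: Let us look at the bonds before any number. Two bonds form: C4-C5 is a new bond between the methylene carbon of `[CH2:4]=[N+:8]=[N-:6]` and the substituted alkene carbon of `[CH2:3]=[C:5](C)N(C)C(C)=O`, and N6-C3 is a new bond between the terminal nitrogen and the alkene's methylene end. In the drawing, C4-N8 drops to a single bond, and C5-C3 drops to a single bond as well. C5 carries a methyl group and the amide nitrogen, and it keeps both in `CC(=O)N(C)[C:5]1(C)[CH2:4][N:8]=[N:6][CH2:3]1`. At the saddle point the reacting atoms C4, N8, N6, C3 and C5 form a ring of five atoms.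

The saddle point and the minima on both sides were optimised once, at B3LYP-D3(BJ)/def2-SVP in the gas phase; each other level is a single point on those structures. What does each level then make of the climb? A convention is needed for that: barriers are counted from the separated molecules; unless something else is named they are given in electronic energy, in the gas phase, at B3LYP-D3(BJ)/def2-SVP.

At the geometry's own level the calculation gives a barrier of 19.3 kcal/mol in electronic energy above the separated molecules at B3LYP-D3(BJ)/def2-SVP in the gas phase. What does the dispersion term contribute to it? Here, at B3LYP-D3(BJ)/def2-SVP, in electronic energy, the D3(BJ) dispersion term lowers the barrier, counted from the separated molecules, by 7.5 kcal/mol. With that term left out one finds a barrier of 26.9 kcal/mol in electronic energy above the separated molecules at B3LYP/def2-SVP//B3LYP-D3(BJ)/def2-SVP in the gas phase. In the other small basis set the result is a barrier of 24.6 kcal/mol in electronic energy above the separated molecules at B3LYP/6-31G(d)//B3LYP-D3(BJ)/def2-SVP in the gas phase. Keeping the dispersion term and taking the triple-zeta basis set yields a barrier of 21.9 kcal/mol in electronic energy above the separated molecules at B3LYP-D3(BJ)/def2-TZVP//B3LYP-D3(BJ)/def2-SVP in the gas phase. The remaining two levels give a barrier of 24.0 kcal/mol in electronic energy above the separated molecules at M06-2X/def2-TZVP//B3LYP-D3(BJ)/def2-SVP in the gas phase and a barrier of 22.5 kcal/mol in electronic energy above the separated molecules at ωB97X-D/def2-SVP//B3LYP-D3(BJ)/def2-SVP in the gas phase.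

Now the shifts against the geometry's own level, in the same order. To begin, in electronic energy in the gas phase, the change from B3LYP-D3(BJ)/def2-SVP to B3LYP/6-31G(d)//B3LYP-D3(BJ)/def2-SVP raises the barrier, counted from the separated molecules, by 5.3 kcal/mol. Next, in electronic energy in the gas phase, the change from B3LYP-D3(BJ)/def2-SVP to B3LYP-D3(BJ)/def2-TZVP//B3LYP-D3(BJ)/def2-SVP raises the barrier, counted from the separated molecules, by 2.5 kcal/mol. Then, in electronic energy in the gas phase, the change from B3LYP-D3(BJ)/def2-SVP to M06-2X/def2-TZVP//B3LYP-D3(BJ)/def2-SVP raises the barrier, counted from the separated molecules, by 4.6 kcal/mol. Finally, in electronic energy in the gas phase, the change from B3LYP-D3(BJ)/def2-SVP to ωB97X-D/def2-SVP//B3LYP-D3(BJ)/def2-SVP raises the barrier, counted from the separated molecules, by 3.2 kcal/mol.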